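Question: which bonds are new and which are gone when the step `COC(=O)[C:8](/[CH:6]=[N:3]/c1cccnc1)=[N+:4]=[N-:2]>>COC(=O)[c:8]1[cH:6][n:3](-c2cccnc2)[n:2][n:4]1` is read from left to right? The reactant is one molecule, `COC(=O)[C:8](/[CH:6]=[N:3]/c1cccnc1)=[N+:4]=[N-:2]`. Its carbon C8 carries the methyl ester group and belongs to the diazo group, in which N4 is the inner nitrogen, with a formal positive charge, and N2 the terminal nitrogen, with a formal negative charge. Beside C8 stands C6, an imine carbon with one hydrogen. Its double-bond partner, the imine nitrogen N3, carries a pyridine ring. The step drawn here, read from left to right, is a ring closure of an alpha-diazoimine to a 1,2,3-triazole. The product is also one molecule, `COC(=O)[c:8]1[cH:6][n:3](-c2cccnc2)[n:2][n:4]1`, neutral as drawn, with a five-membered ring of two carbons and three nitrogens. The open chain of the reactant is N3, C6, C8, N4, N2, and its two ends are the atoms that meet. N3-N2 forms, and this new bond closes the ring. No bond breaks outright: every pair of atoms bonded in the reactant is still bonded in the product. With the ring drawn in localised bonds, N3-C6 drops to a single bond, and so does C8-N4. C6-C8, a single bond in the reactant, rises to a double bond. The formal charges on N4 and N2 are absent from the product. Throughout this class one molecule becomes another; the geometries, the harmonic frequencies and the energies all come from one level, B3LYP-D3(BJ)/def2-SVP in the gas phase; both reaction energies are taken between the reactant and the product, each at its lowest located minimum, the reactant side's energy being taken off the product side's; each species counts as an ideal gas at 1 atm, 298.15 K. This step has an electronic reaction energy of -12.7 kcal/mol; in free energy it stands at -9.9 kcal/mol: a correction of +2.8 kcal/mol. +1.8 kcal/mol is the entropy term by itself: with the count of molecules unchanged, translation carries over and rotation nearly so; beside the entropy term stands +1.0 kcal/mol of zero-point energy and thermal enthalpy. Leaving the class aside and counting all 14,077 computed steps in which one molecule becomes another, none larger than 26 non-hydrogen atoms, the median correction is 0.0 kcal/mol, four in five from -1.7 kcal/mol to +2.8 kcal/mol; without a class to go by, the estimate is the electronic reaction energy itself, give or take 2.8 kcal/mol. For the 92 steps counted in this class alone the correction has a median of +3.1 kcal/mol and spans +2.3 kcal/mol to +3.7 kcal/mol in four cases of five; this step's own correction lies inside that range. On a further step of the class the estimate of the reaction energy in free energy is its electronic reaction energy plus 3.1 kcal/mol, give or take 0.8 kcal/mol, as far as that range reaches from the median; the margins told here describe the correction's spread, not the reaction energy's accuracy. On this step the coarser rule adds nothing: -12.7 kcal/mol against -9.9 kcal/mol computed, 2.8 kcal/mol apart, inside the coarser rule's margin of 2.8 kcal/mol. The class's rule on this step: -12.7 kcal/mol plus 3.1 kcal/mol gives -9.6 kcal/mol, 0.3 kcal/mol from the computed -9.9 kcal/mol, inside the class's margin of 0.8 kcal/mol; the nearer estimate is the class's.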